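`[N-:4]=[N+:8]=[O:7].C/[CH:9]=[CH:5]\CC#N>>C[C@H:9]1[O:7][N:8]=[N:4][C@H:5]1CC#N`

`[N-:4]=[N+:8]=[O:7].C/[CH:9]=[CH:5]\C1CCC1>>C[C@H:9]1[O:7][N:8]=[N:4][C@H:5]1C1CCC1`

The two reactions shown share their class: either one, taken from left to right as drawn, is a 1,3-dipolar cycloaddition of nitrous oxide to an alkene.

Same in the cyanomethyl member and the cyclobutyl member: the left-hand side is two separate molecules, nitrous oxide with its chain N4, N8, O7, and an open-chain alkene whose double bond runs from C9 to C5, with a methyl group on C9. The right-hand side is one molecule, a ring of five atoms, going round as C9, O7, N8, N4, C5. Two bonds are new on the right: O7-C9 forms and N4-C5 forms. Nothing is gone outright as drawn. C9-C5 drops to a single bond, and O7-N8 drops to a single bond.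

Now the one group that differs, and it's on C5. In the cyanomethyl member it is a methylene carbon carrying a cyano group; in the cyclobutyl member it is a four-membered carbon ring, attached through one of its ring carbons. On the left-hand side the group stands directly on the alkene carbon C5, an atom whose bonds change. On the right-hand side it stands on the same atom, now the ring carbon bonded to N4 and C9, outside the five-membered ring. The cyano group itself is one carbon away from C5.

Either member's reaction energy is a difference between the separate, relaxed molecules of the two sides: right-hand side less left-hand side; neither the level nor the medium changes: each number is a reaction energy at B3LYP-D3(BJ)/def2-SVP in the gas phase; the structures of reactants and products were optimised once, at B3LYP-D3(BJ)/def2-SVP, and their harmonic frequencies come from that level too; lower means more negative or less positive, and a lower member is named only where the two differ by more than 1.0 kcal/mol; a molecule's zero-point-corrected energy takes in, beside the electronic energy, the energy that its harmonic vibrations keep at absolute zero.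

For the reaction energy in electronic energy the calculation returns -8.6 kcal/mol for the cyanomethyl member and -9.8 kcal/mol for the cyclobutyl member; the cyclobutyl member's reaction energy is the lower of the two, by 1.2 kcal/mol.

In the zero-point-corrected energy the reaction energy of the cyanomethyl member is -5.2 kcal/mol and that of the cyclobutyl member -6.4 kcal/mol: a difference of 1.2 kcal/mol, and the cyclobutyl member lies lower.

The difference, the cyclobutyl member's reaction energy less the cyanomethyl member's, is itself a reaction energy: that of a formal exchange, the cyclobutyl member's reaction run forwards and the cyanomethyl member's run backwards.

The step from electronic energy to the zero-point-corrected energy changes the reaction energy of the cyanomethyl member by +3.4 kcal/mol and that of the cyclobutyl member by +3.4 kcal/mol; the difference is -1.2 kcal/mol both times: unchanged to the tenth.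

In this class, where 242 pairs of 211 reactions are counted, a reaction energy shifts by 3.2 kcal/mol in the median, a difference by 0.2 kcal/mol (sizes only); eight in ten differences change by 0.3 kcal/mol at most; 177 pairs can be ranked in electronic energy, and in the zero-point-corrected energy the ranking is unchanged in 172, reversed in none and lost, as too close, in 5; this pair is one of the pairs counted for the class.

In the case of one more pair from this class, no correction is applied: the difference in electronic energy is taken over in the zero-point-corrected energy, and eight times out of ten that misses by 0.3 kcal/mol or less; of the 177 ranked pairs the ranking survives in 172; one reaction energy alone shifts by 3.2 kcal/mol in the median, at least double the 0.2 kcal/mol of a difference; what is measured is the change of the kind of energy, not the error of the harmonic treatment.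

In this pair the difference is the same to the tenth at both settings, within the rule's 0.3 kcal/mol; in electronic energy as in the zero-point-corrected energy, the lower reaction energy belongs to the cyclobutyl member.

How often such an estimate holds was counted on some computed cases of the class; for further cases it may hold less often.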